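`COc1cccc([C:6]2=[C:1](C(F)(F)F)[CH2:9][C:5](=[O:3])[CH2:4]2)c1`

As drawn, the ring has five atoms: the trifluoromethyl group sits on C1 and the methoxy-bearing aryl group on C6, the two carbons of the ring double bond, while the methylene carbons C9 and C4 flank the carbonyl carbon C5, which carries O3. The step in full is `COc1cccc([C:6]2=[C:1](C(F)(F)F)[CH2:9][C:5](=[O:3])[CH2:4]2)c1>>COc1cccc([C:6]([C:1](C(F)(F)F)=[CH2:9])=[CH2:4])c1.[C-:5]#[O+:3]`. As drawn, from left to right, this step is a cheletropic loss of carbon monoxide from a cyclic ketone to a diene. The structures show what must change: C9-C5 and C4-C5 break, and C5 leaves with O3 as carbon monoxide. C9-C1 and C6-C4 each rise to a double bond, and C1-C6 drops to a single bond, which gives the diene `C=C(C(=C)C(F)(F)F)c1cccc(OC)c1`.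

The forecaster reasoned that neither substituent sat on a breaking carbon. It expected the aryl group to stabilize both sides to a like degree. It expected the barrier to stay close to that of the unsubstituted parent ring. It reasoned that two strong carbon-carbon sigma bonds had to weaken at once. The forecaster also expected the step to be uphill in electronic energy. It reasoned that two carbon-carbon sigma bonds would be traded, on balance, for one weaker pi bond and the extra bond order in carbon monoxide.

What follows is electronic energy at ωB97M-V/def2-TZVP on geometries from B3LYP-D3(BJ)/def2-SVP in the gas phase wherever nothing else is named, with each barrier counted from the reactant at its lowest located minimum. The calculation finds a barrier in electronic energy above the reactant at its lowest located minimum at ωB97M-V/def2-TZVP//B3LYP-D3(BJ)/def2-SVP in the gas phase that comes to 56.8 kcal/mol. On the height of this climb, the blind forecast of 47.0 kcal/mol for the barrier in electronic energy above the reactant at its lowest located minimum at ωB97M-V/def2-TZVP//B3LYP-D3(BJ)/def2-SVP in the gas phase came out 9.8 kcal/mol too low.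

The same saddle point can also be quoted with vibrational terms included. The first such figure is a barrier in electronic energy with zero-point energy above the reactant at its lowest located minimum at ωB97M-V/def2-TZVP//B3LYP-D3(BJ)/def2-SVP in the gas phase that comes to 54.5 kcal/mol. Next stands a barrier in enthalpy above the reactant at its lowest located minimum at ωB97M-V/def2-TZVP//B3LYP-D3(BJ)/def2-SVP in the gas phase that comes to 54.8 kcal/mol. With entropy included, the computed value is a barrier in free energy (harmonic, 1 atm) above the reactant at its lowest located minimum at ωB97M-V/def2-TZVP//B3LYP-D3(BJ)/def2-SVP in the gas phase that comes to 54.0 kcal/mol.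

The treatment of low modes after Grimme places each vibration's entropy between that of a harmonic oscillator and that of a free rotor, closer to the rotor the softer the vibration, while zero-point energy and enthalpy stay harmonic. Applied here, it gives a barrier in free energy (low modes after Grimme, 1 atm) above the reactant at its lowest located minimum at ωB97M-V/def2-TZVP//B3LYP-D3(BJ)/def2-SVP in the gas phase that comes to 54.3 kcal/mol. The change of standard state brings a barrier in free energy (harmonic, 1 M) above the reactant at its lowest located minimum at ωB97M-V/def2-TZVP//B3LYP-D3(BJ)/def2-SVP in the gas phase that comes to 54.0 kcal/mol and a barrier in free energy (low modes after Grimme, 1 M) above the reactant at its lowest located minimum at ωB97M-V/def2-TZVP//B3LYP-D3(BJ)/def2-SVP in the gas phase that comes to 54.3 kcal/mol.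

The method can also change while the geometries stay as they are. With the saddle point and the minima on both sides kept as optimised at B3LYP-D3(BJ)/def2-SVP, the barrier in electronic energy above the reactant at its lowest located minimum in the gas phase comes to 55.9 kcal/mol at B3LYP-D3(BJ)/def2-SVP, 55.8 kcal/mol at B3LYP/6-31G(d), 52.2 kcal/mol at B3LYP-D3(BJ)/def2-TZVP and 56.8 kcal/mol at ωB97M-V/def2-TZVP. Taken pairwise, in electronic energy in the gas phase, the change from B3LYP-D3(BJ)/def2-SVP to B3LYP/6-31G(d)//B3LYP-D3(BJ)/def2-SVP moves the barrier, counted from the reactant at its lowest located minimum, by 0.1 kcal/mol, which counts as about the same. Likewise, in electronic energy in the gas phase, the change from B3LYP-D3(BJ)/def2-SVP to B3LYP-D3(BJ)/def2-TZVP//B3LYP-D3(BJ)/def2-SVP lowers the barrier, counted from the reactant at its lowest located minimum, by 3.6 kcal/mol.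

The step leads on to the diene and carbon monoxide. For this end of the path the calculation has a reaction energy in electronic energy between the minima at the two ends of the path at ωB97M-V/def2-TZVP//B3LYP-D3(BJ)/def2-SVP in the gas phase that comes to 25.4 kcal/mol. Beside it stands a reaction energy in electronic energy between the minima at the two ends of the path at B3LYP-D3(BJ)/def2-SVP in the gas phase that comes to 30.9 kcal/mol. A third figure is a reaction energy in electronic energy between the separate, relaxed molecules of the two sides at ωB97M-V/def2-TZVP//B3LYP-D3(BJ)/def2-SVP in the gas phase that comes to 26.3 kcal/mol. The blind forecast of 13.0 kcal/mol for the reaction energy in electronic energy between the separate, relaxed molecules of the two sides at ωB97M-V/def2-TZVP//B3LYP-D3(BJ)/def2-SVP in the gas phase came out 13.3 kcal/mol too low.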